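`F/[CH:3]=[CH:6]/[CH:5]=[CH:2]\[CH2:1]F`

Start at the two ends of the chain. C1 carries a fluorine and two hydrogens, one of them H1, and it is joined to C2. C3 carries a fluorine and one hydrogen, and it is double-bonded to C6. Between these ends lie C6, C5 and C2, with a second double bond between C5 and C2. Here is the step as drawn: `F/[CH:3]=[CH:6]/[CH:5]=[CH:2]\[CH2:1]F>>F[CH2:3]/[CH:6]=[CH:5]\[CH:2]=[CH:1]\F`.

The step drawn here, read from left to right, is a [1,5]-sigmatropic hydrogen shift. The molecules on the two sides of this step are the same, though atoms have changed places: the step is degenerate.

What must change? The H1-C1 bond breaks and the H1-C3 bond forms. C6-C3 drops to a single bond, C2-C5 drops to a single bond, C5-C6 rises to a double bond and C1-C2 rises to a double bond.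

How high should this climb be? The forecaster reasoned that the carbon-hydrogen bond would be largely broken at the saddle point. It thought the hydrogen would sit far from both carbons. The forecaster argued that fluorine would slightly stiffen the adjacent carbon-hydrogen bond. It judged that fluorine would offer no conjugative stabilisation. The forecaster expected a barrier marginally above that of the unsubstituted parent. For the energy of the step, the forecaster reasoned that both sides would be one compound, and it expected a thermoneutral step.

Now you need a figure. The setting, unless another is named: electronic energy, ωB97M-V/def2-TZVP//B3LYP-D3(BJ)/def2-SVP, the gas phase, with a barrier measured from the reactant at its lowest located minimum. The calculation places the saddle point at a barrier of 35.6 kcal/mol above the reactant at its lowest located minimum, in electronic energy at ωB97M-V/def2-TZVP//B3LYP-D3(BJ)/def2-SVP in the gas phase. The blind forecast of 38.0 kcal/mol for the barrier in electronic energy above the reactant at its lowest located minimum at ωB97M-V/def2-TZVP//B3LYP-D3(BJ)/def2-SVP in the gas phase was 2.4 kcal/mol too high.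

So what happens when you change the kind of energy? Take zero-point energy, and you have a barrier of 32.7 kcal/mol above the reactant at its lowest located minimum, in electronic energy with zero-point energy at ωB97M-V/def2-TZVP//B3LYP-D3(BJ)/def2-SVP in the gas phase. Enthalpy comes to a barrier of 32.0 kcal/mol above the reactant at its lowest located minimum, in enthalpy at ωB97M-V/def2-TZVP//B3LYP-D3(BJ)/def2-SVP in the gas phase.

What is the free energy of activation? It is the height of the saddle point that governs the rate of the step.

The harmonic treatment gives a barrier of 34.0 kcal/mol above the reactant at its lowest located minimum, in free energy (harmonic, 1 atm) at ωB97M-V/def2-TZVP//B3LYP-D3(BJ)/def2-SVP in the gas phase. Treat the low modes after Grimme and you arrive at a barrier of 33.6 kcal/mol above the reactant at its lowest located minimum, in free energy (low modes after Grimme, 1 atm) at ωB97M-V/def2-TZVP//B3LYP-D3(BJ)/def2-SVP in the gas phase. Move to the molar standard state and you have a barrier of 34.0 kcal/mol above the reactant at its lowest located minimum, in free energy (harmonic, 1 M) at ωB97M-V/def2-TZVP//B3LYP-D3(BJ)/def2-SVP in the gas phase. With the low modes after Grimme in that standard state, you find a barrier of 33.6 kcal/mol above the reactant at its lowest located minimum, in free energy (low modes after Grimme, 1 M) at ωB97M-V/def2-TZVP//B3LYP-D3(BJ)/def2-SVP in the gas phase.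

And the level of theory? Keep the geometries and change only the method used for the energy. One set of structures, the saddle point and the minima on both sides as optimised at B3LYP-D3(BJ)/def2-SVP, gives a barrier in electronic energy above the reactant at its lowest located minimum in the gas phase of 33.0 kcal/mol at B3LYP-D3(BJ)/def2-SVP, 36.8 kcal/mol at M06-2X/6-31G(d), 34.7 kcal/mol at ωB97X-D/def2-SVP and 35.6 kcal/mol at ωB97M-V/def2-TZVP. Set against the geometry's own level, from B3LYP-D3(BJ)/def2-SVP to M06-2X/6-31G(d)//B3LYP-D3(BJ)/def2-SVP the barrier, counted from the reactant at its lowest located minimum, rises by 3.8 kcal/mol; both barriers are in electronic energy in the gas phase. On the same footing, from B3LYP-D3(BJ)/def2-SVP to ωB97X-D/def2-SVP//B3LYP-D3(BJ)/def2-SVP the barrier, counted from the reactant at its lowest located minimum, rises by 1.7 kcal/mol; both barriers are in electronic energy in the gas phase.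

Where does the step lead? You get a reaction energy of 0.0 kcal/mol between the minima at the two ends of the path, in electronic energy at B3LYP-D3(BJ)/def2-SVP in the gas phase. The calculation also gives a reaction energy of 0.0 kcal/mol between the minima at the two ends of the path, in electronic energy at ωB97M-V/def2-TZVP//B3LYP-D3(BJ)/def2-SVP in the gas phase. Reactant and product show a reaction energy of 0.0 kcal/mol between the reactant and the product, each at its lowest located minimum, in electronic energy at ωB97M-V/def2-TZVP//B3LYP-D3(BJ)/def2-SVP in the gas phase. The blind forecast of 0.0 kcal/mol for the reaction energy in electronic energy between the reactant and the product, each at its lowest located minimum at ωB97M-V/def2-TZVP//B3LYP-D3(BJ)/def2-SVP in the gas phase was exactly right, which counts as a hit.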